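Here is the step as drawn: `C12[C@H]([C@@H](OC=C2C(OCC=1)=O)O[C@@H]1O[C@@H]([C@@H](O)[C@H](O)[C@H]1O)CSC)[CH:9]=[CH2:6].[N+:7]([O-:4])#[C:5]c1ccc(cc1)F>>[CH2:6]1[C@@H:9]([O:4][N:7]=[C:5]1c1ccc(cc1)F)[C@H]1[C@@H](OC=C2C1=CCOC2=O)O[C@H]1[C@@H]([C@H]([C@H](O)[C@H](O1)CSC)O)O`. Start with what stands on the reacting atoms. C6 is a methylene end with nothing on it but hydrogen. C9 carries one hydrogen and a ring carbon, and that ring carbon has two ring neighbours: a carbon bearing two oxygens, one of them the link to the sugar, and a carbon of the ring alkene. In the other molecule, C5 carries the fluorophenyl ring and is triple-bonded to N7, which bears O4. N7 is drawn with a formal plus charge and O4 with a formal minus charge. The hydroxyl groups and the sulfur arm of the sugar are bonded to none of these atoms.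

The drawing shows a cycloaddition of a nitrile oxide to a terminal alkene.

C6-C5 and C9-O4 form. C6-C9 becomes a single bond, and C5-N7 runs from triple to double as drawn. N7-O4 is drawn single on both sides. The product carries a new five-membered ring with an oxygen and a nitrogen side by side.

That leaves plain questions. How long are the two new bonds at the saddle point? How far has each bond changed there? Which molecule gives up charge? How large is the barrier, and where does the step end? Both energies and geometries rest on the neural network potential OrbMol v2. The potential approximates ωB97M-V/def2-TZVPD. Geometries and energies both include a correction from a small network taught on like steps at the potential's target DFT level.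

Take the lengths: the optimised transition state has lengths of 2.19 Å for C6-C5 and 2.28 Å for C9-O4 at the transition state. Next to those stand C6-C5 at 1.50 Å in the path's last minimum and C9-O4 at 1.45 Å at the product end of the path.

For what comes next, GFN2-xTB gave the Wiberg bond orders and the charges. The two new bonds show C6-C5 with a bond order of 0.26 in the transition structure and C9-O4 with a bond order of 0.18. Among the bonds present in the reactants, the computation finds C6-C9 with a bond order of 1.70, C5-N7 with a bond order of 2.05 and N7-O4 with a bond order of 1.41.

And the charge? The substrate has given up electron density at the saddle point, and the fluorophenyl nitrile oxide has taken up electron density at the transition state.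

Now the energies. Here, numbers mean gas-phase electronic energy, counted from the separate molecules. In the calculation this step has a 7.0 kcal/mol barrier. For the step as a whole, the computed result is an energy change of -56.6 kcal/mol, between the separated, relaxed molecules of the two sides. One initial conformer stands behind the barrier.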